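`[Cl:3][C:4][Cl:6].CC(C)[C:1]#[C:2]C(F)(F)F`

Look first at what sits on the reacting atoms. C4 carries two chlorine atoms, Cl3 and Cl6, and nothing else. C1 bears an isopropyl group, C2 bears a trifluoromethyl group, and a triple bond joins C1 to C2. Here is the reaction as drawn: `[Cl:3][C:4][Cl:6].CC(C)[C:1]#[C:2]C(F)(F)F>>CC(C)[C:1]1=[C:2](C(F)(F)F)[C@:4]1([Cl:3])[Cl:6]`.

As drawn, from left to right, this step is an addition of a singlet carbene to an alkyne (a cyclopropene forms).

Which bonds must change? C4-C1 forms and C4-C2 forms, two new bonds to the same carbon, and the triple bond C1-C2 becomes the double bond of the ring.

What would you forecast from the drawing alone? Our forecaster reasoned that C4 would act as an electrophile, reaching for the filled pi system of the triple bond. It reasoned that the trifluoromethyl group on C2 would pull electron density out of that bond and raise the barrier. It concluded that the alkyne would show a real barrier above a loosely bound complex. The forecaster thought that C1, bearing the alkyl group, would be the electron-rich end of the triple bond, which is probably mistaken, as both substituents tend to shift the pi electrons toward C2. On the forecaster's premise, the empty carbene orbital should lean toward C1, and C4-C1 should change earlier along the path than C4-C2. The forecaster expected a strongly exothermic reaction and therefore an early transition state. The path should run in one stage, with a single saddle and no intermediate on the way.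

Now follow the path itself. What follows is electronic energy at B3LYP-D3(BJ)/def2-SVP in the gas phase wherever nothing else is named, with each barrier counted from the complex of the two partners. Charges are IAO charges and bond orders are Wiberg bond orders in the IAO basis.

Keep your eye on C4, C1 and C2: 2% into the stretch of the path in which the bonds change, the electronic energy at B3LYP-D3(BJ)/def2-SVP in the gas phase stands at 1.8 kcal/mol above the complex of the two partners; C4-C1 is 2.63 Å long (bond order 0.06), C4-C2 is 2.88 Å long (0.07).

Where does the transition state lie? The transition state lies at 28% of the stretch of the path in which the bonds change.

How high is that saddle? The calculation gives a barrier in electronic energy above the complex of the two partners at ωB97M-V/def2-TZVP//B3LYP-D3(BJ)/def2-SVP in the gas phase that comes to 7.7 kcal/mol. The path itself has a barrier in electronic energy above the complex of the two partners at B3LYP-D3(BJ)/def2-SVP in the gas phase that comes to 4.0 kcal/mol. The blind forecast of 8.0 kcal/mol for the barrier in electronic energy above the complex of the two partners at B3LYP-D3(BJ)/def2-SVP in the gas phase lies 4.0 kcal/mol over the calculated value.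

And the position of the saddle? The blind forecast that the transition state would be early holds: judged by how far the bond changes have come at the transition state, 24% on average (under 40% early, over 60% late), the transition state is early; the per cent of the stretch says where it lies on the way, which is another measure.

Do C4-C1 and C4-C2 change together or one after the other? The blind forecast that C4-C1 would change before C4-C2 along the path has the numbers leaning its way: the bond orders start almost level, but the lengths and the later bond orders put C4-C1 ahead, though not by enough on every measure for a firm call.

How many stages does the path have? The forecast that the path would run in one stage holds: the path runs in one stage.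

Look again at C4: 76% into the stretch of the path in which the bonds change, the electronic energy at B3LYP-D3(BJ)/def2-SVP in the gas phase stands at 23.0 kcal/mol below the complex of the two partners; C4-C1 is 1.48 Å long (bond order 0.99), C4-C2 is 2.04 Å long (0.69).

The point at 76% of that stretch is not the path's end: its energy stands 43.6 kcal/mol above the minimum at the product end of the path.

The whole step comes with a reaction energy of -66.6 kcal/mol in electronic energy between the minima at the two ends of the path at B3LYP-D3(BJ)/def2-SVP in the gas phase.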